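The tert-butyl member is drawn as `CC(C)(C)[C@H]1C[C@H:2]2[N:9]=[N:7][C@@H:1]1[CH:4]=[N:3]2`, the hydrogen member as `C1C[C@H:2]2[N:9]=[N:7][C@@H:1]1[CH:4]=[N:3]2`. In both, C1 and C2 are bridgeheads, each bearing one hydrogen. Three bridges join them: the azo pair N7 and N9, the carbon-nitrogen double bond C4 and N3, and a saturated bridge of two carbons. The one change sits on that saturated bridge. The tert-butyl group stands on the ring carbon bonded to C1, and that carbon is not itself a reacting atom. The hydrogen member has a plain hydrogen in its place. The methylene carbon bonded to C2 is common to both.

What happens to this skeleton? For the tert-butyl member the step is drawn as `CC(C)(C)[C@H]1C[C@H:2]2[N:9]=[N:7][C@@H:1]1[CH:4]=[N:3]2>>CC(C)(C)[C@H]1C[CH:2]=[N:3][CH:4]=[CH:1]1.[N:7]#[N:9]`. C1-N7 and N9-C2 break, and N7 and N9 leave as dinitrogen. C1-C4 rises to a double bond, C2-N3 rises to a double bond, N7-N9 rises to a triple bond, and N3-C4 drops to a single bond.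

What should the group do to the barrier? The forecaster reasoned that a group on this bridge would be conjugated with nothing in the transition state. It judged any electronic influence negligible. The forecaster pictured the tert-butyl group pressed against the adjacent bridges in the reactant, and it expected that pressure to ease as the bicycle opened. The forecaster expected the tert-butyl member to have the lower barrier, and it guessed how wide the gap would be.

Barriers are counted from the reactant at its lowest located minimum; unless something else is named they are given in electronic energy, in the gas phase, at ωB97M-V/def2-TZVP//B3LYP-D3(BJ)/def2-SVP. The order of the two members: the blind forecast that the tert-butyl member would have the lower barrier does not hold: the barrier in electronic energy above the reactant at its lowest located minimum at ωB97M-V/def2-TZVP//B3LYP-D3(BJ)/def2-SVP in the gas phase for the hydrogen member, 11.4 kcal/mol, is lower than that for the tert-butyl member, 12.9 kcal/mol. The blind forecast of 1.3 kcal/mol for the gap by which the tert-butyl member would lie below the other, both barriers taken in electronic energy above the reactant at its lowest located minimum at ωB97M-V/def2-TZVP//B3LYP-D3(BJ)/def2-SVP in the gas phase, came out 2.8 kcal/mol too large. Taken as one difference between the members, the barrier in electronic energy above the reactant at its lowest located minimum at ωB97M-V/def2-TZVP//B3LYP-D3(BJ)/def2-SVP in the gas phase of the tert-butyl member lies 1.5 kcal/mol above that of the hydrogen member.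

How do the two breaking bonds stand at the transition state? The bond orders are of Wiberg's kind, in the IAO basis, at B3LYP-D3(BJ)/def2-SVP. The group stands beside C1. The bond to ask about next is therefore C1-N7, and then its partner N9-C2. C1-N7 and N9-C2 are about equally far along at the transition state of the tert-butyl member, and C1-N7 and N9-C2 are about equally far along at the transition state of the hydrogen member. Set side by side, the two members are about the same in the mean share of their change in bond order that the two breaking bonds have made, the share of its change in bond order that C1-N7 has made, the share of its change in bond order that N9-C2 has made and the synchronicity, all at the transition state.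

Where does the step end? The tert-butyl member leaves `CC(C)(C)[C@@H]1C=CN=CC1` beside dinitrogen, the hydrogen member `C1=CN=CCC1`. Each is a six-membered ring. For the energy of the whole step, the reaction energy in electronic energy between the separate, relaxed molecules of the two sides at ωB97M-V/def2-TZVP//B3LYP-D3(BJ)/def2-SVP in the gas phase for the hydrogen member, -33.2 kcal/mol, and that for the tert-butyl member, -34.1 kcal/mol, are about the same.

One question remains: what do the barriers look like at the level used for the geometries? The barrier in electronic energy above the reactant at its lowest located minimum at B3LYP-D3(BJ)/def2-SVP in the gas phase for the hydrogen member, 7.7 kcal/mol, is lower than that for the tert-butyl member, 9.3 kcal/mol.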